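In `COc1cccc([C:6]#[N+:7][O-:1])c1` the carbon C6 carries a benzene ring with a methoxy group and is joined to N7, which carries O1; in `C[C:8]#[C:9]Br` the alkyne bond C9-C8 has a bromine on C9 and a methyl group on C8. As drawn, the step runs `COc1cccc([C:6]#[N+:7][O-:1])c1.C[C:8]#[C:9]Br>>COc1cccc(-[c:6]2[n:7][o:1][c:8](C)[c:9]2Br)c1`. As drawn, from left to right, this step is a 1,3-dipolar cycloaddition of a nitrile oxide to an alkyne. Two bonds form, C6-C9 and O1-C8, and they close a ring of five atoms: C6, N7, O1, C8 and C9.

What could be foreseen from these structures alone? The forecaster reasoned that the alkyne was unactivated and that the bromine was only a mild electron-withdrawing group. It thought that a linear dipole and a linear alkyne would have to distort into a five-membered arrangement. The forecaster argued that two pi bonds would give way to two sigma bonds. It judged that forming the isoxazole ring would make the step strongly exothermic.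

How high is the climb? Unless something else is named, barriers are counted from the separated molecules and given in electronic energy, in the gas phase, at ωB97M-V/def2-TZVP//B3LYP-D3(BJ)/def2-SVP. The calculation finds a barrier that comes to 15.5 kcal/mol above the separated molecules, in electronic energy at ωB97M-V/def2-TZVP//B3LYP-D3(BJ)/def2-SVP in the gas phase. The blind forecast of 18.0 kcal/mol for the barrier in electronic energy above the separated molecules at ωB97M-V/def2-TZVP//B3LYP-D3(BJ)/def2-SVP in the gas phase proved 2.5 kcal/mol too high.

Does that figure depend on the kind of energy? With zero-point energy the step carries a barrier that comes to 15.9 kcal/mol above the separated molecules, in electronic energy with zero-point energy at ωB97M-V/def2-TZVP//B3LYP-D3(BJ)/def2-SVP in the gas phase. Enthalpy gives a barrier that comes to 15.7 kcal/mol above the separated molecules, in enthalpy at ωB97M-V/def2-TZVP//B3LYP-D3(BJ)/def2-SVP in the gas phase. The harmonic treatment of free energy yields a barrier that comes to 27.4 kcal/mol above the separated molecules, in free energy (harmonic, 1 atm) at ωB97M-V/def2-TZVP//B3LYP-D3(BJ)/def2-SVP in the gas phase.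

The treatment of low modes after Grimme gives each vibration an entropy between that of a harmonic oscillator and that of a free rotor, closer to the rotor the softer the vibration, while zero-point energy and enthalpy stay harmonic. This treatment leads to a barrier that comes to 28.5 kcal/mol above the separated molecules, in free energy (low modes after Grimme, 1 atm) at ωB97M-V/def2-TZVP//B3LYP-D3(BJ)/def2-SVP in the gas phase.

What does the standard state do? The harmonic treatment now comes out as a barrier that comes to 25.5 kcal/mol above the separated molecules, in free energy (harmonic, 1 M) at ωB97M-V/def2-TZVP//B3LYP-D3(BJ)/def2-SVP in the gas phase. The low-mode treatment ends at a barrier that comes to 26.6 kcal/mol above the separated molecules, in free energy (low modes after Grimme, 1 M) at ωB97M-V/def2-TZVP//B3LYP-D3(BJ)/def2-SVP in the gas phase.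

What happens when only the functional and basis set change? Keeping the structures of the saddle point and of the minima on both sides as B3LYP-D3(BJ)/def2-SVP gave them, the barrier in electronic energy above the separated molecules in the gas phase is 11.5 kcal/mol at B3LYP-D3(BJ)/def2-SVP, 19.4 kcal/mol at M06-2X/def2-TZVP, 16.0 kcal/mol at ωB97X-D/def2-SVP and 15.5 kcal/mol at ωB97M-V/def2-TZVP. Two of these values can be set against the reference. With B3LYP-D3(BJ)/def2-SVP as the reference, M06-2X/def2-TZVP//B3LYP-D3(BJ)/def2-SVP gives a barrier, counted from the separated molecules, that is 7.9 kcal/mol higher, in electronic energy in the gas phase. The other comparison runs the same way. With B3LYP-D3(BJ)/def2-SVP as the reference, ωB97X-D/def2-SVP//B3LYP-D3(BJ)/def2-SVP gives a barrier, counted from the separated molecules, that is 4.5 kcal/mol higher, in electronic energy in the gas phase.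

Two solvents come last, each under two continuum models. The barrier, counted from the separated molecules, rises by 2.1 kcal/mol on the way from the gas phase into a conductor-like polarizable continuum model of acetonitrile, at B3LYP-D3(BJ)/def2-SVP, in electronic energy. The second model of that solvent stands beside it. The barrier, counted from the separated molecules, rises by 2.1 kcal/mol on the way from the gas phase into the SMD (solvation model based on density) continuum model of acetonitrile, at B3LYP-D3(BJ)/def2-SVP, in electronic energy. Now the other solvent. The barrier, counted from the separated molecules, rises by 1.1 kcal/mol on the way from the gas phase into a conductor-like polarizable continuum model of toluene, at B3LYP-D3(BJ)/def2-SVP, in electronic energy. Its second model completes the set. The barrier, counted from the separated molecules, rises by 1.9 kcal/mol on the way from the gas phase into the SMD (solvation model based on density) continuum model of toluene, at B3LYP-D3(BJ)/def2-SVP, in electronic energy.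

Where does the step lead? The path ends on a -81.1 kcal/mol reaction energy between the minima at the two ends of the path, in electronic energy at ωB97M-V/def2-TZVP//B3LYP-D3(BJ)/def2-SVP in the gas phase. The geometry's own functional gives a -74.8 kcal/mol reaction energy between the minima at the two ends of the path, in electronic energy at B3LYP-D3(BJ)/def2-SVP in the gas phase. The step also has a -87.3 kcal/mol reaction energy between the separate, relaxed molecules of the two sides, in electronic energy at ωB97M-V/def2-TZVP//B3LYP-D3(BJ)/def2-SVP in the gas phase. The blind forecast of -70.0 kcal/mol for the reaction energy in electronic energy between the separate, relaxed molecules of the two sides at ωB97M-V/def2-TZVP//B3LYP-D3(BJ)/def2-SVP in the gas phase proved 17.3 kcal/mol too high.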